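The forecaster saw the drawn structures, the bonds that change, the level of theory, the medium and what was asked, and it saw no number of the calculation. What stood before it was the reaction `CC[CH:4]=[N+:1]=[N-:9].CCS[CH:6]=[CH2:5]>>CCS[C@H:6]1[C@@H:4](CC)[N:1]=[N:9][CH2:5]1`.

The step drawn here, read from left to right, is a 1,3-dipolar cycloaddition of a diazo compound to an alkene.

Partner A is `CC[CH:4]=[N+:1]=[N-:9]`, which bears N1, C4 and N9, and partner B is `[CH2:5]=[CH:6]SCC`, which bears C5 and C6.

What can be read off the drawing? Partner A is a chain that runs from C4 through N1 to N9, with an ethyl group on C4. In partner B, C6 carries the ethylthio group and C5 is the methylene end of the double bond. In the product, C4 is joined to C6 and N9 is joined to C5, so a five-membered ring closes through C4, N1, N9, C5 and C6. Two bonds form, C4-C6 and N9-C5. C4-N1 drops to a single bond, and C6-C5 drops to a single bond. The drawn ring holds a double bond between N1 and N9.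

How high should the barrier be? The forecaster reasoned that the ethyl group on C4 would raise the filled orbital of the dipole. It reasoned that the ethylthio group on C6 would make the alkene electron rich. The forecaster concluded that two electron-rich partners would match poorly in their orbitals. It also expected a cost from organising the two partners out of their weakly bound complex.

What should the forming bonds look like at the transition state? The forecaster expected C4-C6 to be the shorter of the two, since the sulfur substituent on C6 should pull the diazo carbon in. N9-C5 should be the longer bond. The forecaster judged both distances to be far from product lengths, and it concluded that the transition state would be central.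

Now the calculation takes over. Its saddle point has a single imaginary frequency of 458i cm-1, and the path runs in one stage. C4-C6 makes up 57% of the stretching of the two forming bonds in the imaginary mode, and N9-C5 makes up 43% of the stretching of the two forming bonds in the imaginary mode.

What are the two distances? The optimised structure has C4-C6 measuring 2.26 Å at the transition state. The forecast of 2.25 Å for C4-C6 turned out 0.01 Å too short, which counts as a hit. For the other new bond, the same structure has N9-C5 measuring 2.23 Å. The forecast of 2.45 Å for N9-C5 turned out 0.22 Å too long. The finished ring has C4-C6 measuring 1.54 Å at the product end of the path and N9-C5 measuring 1.49 Å.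

Energies come next. Unless something else is named, barriers are counted from the complex of the two partners and given in free energy (low modes after Grimme, 1 M), in the gas phase, at ωB97M-V/def2-TZVP//B3LYP-D3(BJ)/def2-SVP.

How do the frontier orbitals of the two partners lie? Partner A has the HOMO of partner A at -5.7 eV at B3LYP-D3(BJ)/def2-SVP and the LUMO of partner A at -1.2 eV at B3LYP-D3(BJ)/def2-SVP. Partner B has the HOMO of partner B at -5.8 eV at B3LYP-D3(BJ)/def2-SVP and the LUMO of partner B at 0.2 eV at B3LYP-D3(BJ)/def2-SVP. The gap from the HOMO of partner B to the LUMO of partner A at B3LYP-D3(BJ)/def2-SVP, 4.6 eV, is smaller than the gap from the HOMO of partner A to the LUMO of partner B at B3LYP-D3(BJ)/def2-SVP, 5.9 eV.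

What do the partners pay to take on their shapes at the saddle point, and what comes back between them? The 20.0 kcal/mol of electronic energy to distort partner A, the 8.5 kcal/mol of electronic energy to distort partner B and the electronic interaction energy of -16.4 kcal/mol between them add up to the barrier of 12.1 kcal/mol in electronic energy above the separated molecules at B3LYP-D3(BJ)/def2-SVP in the gas phase. The electronic distortion energy of partner B at B3LYP-D3(BJ)/def2-SVP in the gas phase, 8.5 kcal/mol, is smaller than that of partner A, 20.0 kcal/mol.

How high is the step in the end? The calculation arrives at a barrier of 23.0 kcal/mol above the complex of the two partners, in free energy (low modes after Grimme, 1 M) at ωB97M-V/def2-TZVP//B3LYP-D3(BJ)/def2-SVP in the gas phase. The blind forecast of 21.0 kcal/mol for the barrier in free energy (low modes after Grimme, 1 M) above the complex of the two partners at ωB97M-V/def2-TZVP//B3LYP-D3(BJ)/def2-SVP in the gas phase turned out 2.0 kcal/mol too low, which counts as a hit. The path runs on to the ring, with a reaction energy of -27.3 kcal/mol between the minima at the two ends of the path, in free energy (low modes after Grimme, 1 M) at ωB97M-V/def2-TZVP//B3LYP-D3(BJ)/def2-SVP in the gas phase.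

What happens to the electrons on the four atoms that take up new bonds? Charges are IAO charges and bond orders are Wiberg bond orders in the IAO basis, at B3LYP-D3(BJ)/def2-SVP. The path opens with C4 with a charge of -0.24 e at the reactant end of the path and comes to the saddle point with C4 with a charge of -0.12 e at the transition state. The terminal nitrogen shows N9 with a charge of -0.17 e at the reactant end of the path and then N9 with a charge of -0.11 e at the transition state. On partner B, the calculation sets C6 with a charge of -0.24 e at the reactant end of the path beside C6 with a charge of -0.26 e at the transition state. The methylene end has C5 with a charge of -0.33 e at the reactant end of the path and C5 with a charge of -0.33 e at the transition state.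

How far have the bonds come at the saddle point? The two new bonds stand at a C4-C6 bond order of 0.36 and an N9-C5 bond order of 0.33. The bonds of the two partners appear in the same structure with a C4-N1 bond order of 1.26, a C6-C5 bond order of 1.55 and an N1-N9 bond order of 2.25. C4-C6 has made 36% of its change in bond order, and N9-C5 has made 33% of its change in bond order. C4-C6 and N9-C5 are about equally far along at the transition state. The two forming bonds have made 35% of their change in bond order on average at the transition state. The blind forecast that the transition state would be central does not hold: this is an early transition state.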